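In `C[C:8](C)(O)[CH2:9][OH:4]>>C[CH:8](C)O.[O:4]=[CH2:9]`, which bonds change, and how high is the barrier of this step? Let us take it slowly, beginning with the ring of atoms in which the bonds change: at the saddle point, the reacting atoms C8, C9, O4 and H4 form a ring of four atoms. A carbon-hydrogen bond forms, a carbon-carbon bond breaks, a hydrogen-oxygen bond breaks and a carbon-oxygen single bond becomes a double bond: this pattern the step shares with the other members of its class, steps that start from one molecule, all from two public data sets, all recomputed at one level. The sorting looks at the changing bonds and at which of them share an atom, at nothing beyond in the molecule; the members hold up to 10 non-hydrogen atoms.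

Now to the molecule itself. The reactant, `C[C:8](C)(O)[CH2:9][OH:4]`, is a diol built around two bonded carbons, C8 and C9. C8 bears two methyl groups and an unlabelled hydroxyl group. C9 is a methylene carbon with two hydrogens, and it carries O4. O4 is the oxygen of the second hydroxyl group, and H4 is the hydrogen on that oxygen.

Take the ring's bonds one at a time. C8-H4 forms, and this is the only new bond between two atoms that were unbonded in the reactant. O4-H4 breaks, and H4 is the hydrogen that C8 receives. C8-C9 breaks, and this parts the carbon skeleton into two pieces. C9-O4 rises to a double bond.

C8 now bears the former H4 where C9 stood, as the central carbon of isopropanol, `C[CH:8](C)O`. C9 and O4 make up a separate molecule, formaldehyde, `[O:4]=[CH2:9]`.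

B3LYP-D3(BJ)/def2-SVP for energies, geometries and harmonic frequencies alike, an ideal gas at 298.15 K and 1 atm; in this class one molecule passes through the saddle point, and barriers count from the minimum at the reactant end of the path. To the electronic barrier are added the changes in zero-point energy and thermal enthalpy and the entropy term, which is minus the temperature times the change in entropy. In free energy the barrier of this step reads 89.9 kcal/mol, in electronic energy 96.2 kcal/mol: they differ by the correction, -6.3 kcal/mol. One molecule keeps its translation and nearly all its rotation: the entropy term alone comes to -1.3 kcal/mol. 191 steps counted for the class: a median correction of -5.2 kcal/mol, four in five between -6.4 kcal/mol and -3.9 kcal/mol; this step's correction lies inside that range. For a further step of the class: its electronic barrier less 5.2 kcal/mol, margin 1.3 kcal/mol: enough in at least four of five counted steps. The rule's answer for this step is 91.0 kcal/mol, the calculated barrier 89.9 kcal/mol; they part by 1.1 kcal/mol: inside the margin.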